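In how many ways can `Brc1ccco1` and `CC(=O)/C=C/Cl` join, and how high is the barrier on each route?

Begin with the structures as drawn. In `Br[c:1]1o[cH:8][cH:2][cH:4]1` the five-membered ring has its oxygen between C1 and C8. C1 carries the bromine, C8 carries a hydrogen, and C2 and C4 link the two through the carbon side of the ring. In `CC(=O)/[CH:6]=[CH:7]/Cl` the double bond C6-C7 has the acetyl group on C6 and the chlorine on C7.

C1 and C8 are the two furan carbons that bond to the olefin, and there are two ways of pairing them with C6 and C7. On the two ortho paths C1-C6 and C8-C7 form, as in `Br[c:1]1o[cH:8][cH:2][cH:4]1.CC(=O)/[CH:6]=[CH:7]/Cl>>CC(=O)[C@@H:6]1[C@:1]2(Br)O[C@@H:8]([CH:2]=[CH:4]2)[C@H:7]1Cl`. The carbon with the bromine then stands next to the carbon with the acetyl group. On the two meta paths C1-C7 and C8-C6 form, as in `Br[c:1]1o[cH:8][cH:2][cH:4]1.CC(=O)/[CH:6]=[CH:7]/Cl>>CC(=O)[C@H:6]1[C@H:8]2O[C@:1](Br)([CH:4]=[CH:2]2)[C@@H:7]1Cl`. The carbon with the bromine then stands next to the carbon with the chlorine. Each pair has an exo and an endo member, and on all four paths the reacting atoms form a ring of six atoms at the transition state. C4-C2 gains double-bond character in every case, while C1-C4, C2-C8 and the olefin bond drop to single bonds.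

What could one say before any calculation? The forecaster reasoned that the furan oxygen and the bromine would push electron density into the ring. It thought that the bromine would make C8 the more nucleophilic diene carbon. The forecaster expected the acetyl group to drain density from C7, with the chlorine as a weak perturbation. Pairing C8 with C7 and C1 with C6 should then be the best electronic match. The forecaster reasoned that the meta paths would misalign the polarities and that they would lie higher. It reasoned that carbonyl overlap with the diene would stabilise the endo member of each pair. The forecaster expected that the barriers would rise from the endo ortho path through the exo ortho path and the endo meta path to the exo meta path.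

Unless something else is named, an energy here is an electronic energy at ωB97M-V/def2-TZVP on geometries from B3LYP-D3(BJ)/def2-SVP in the gas phase, and a barrier is counted from the separated molecules. The blind forecast that the barriers would rise in the order the endo ortho path, the exo ortho path, the endo meta path and the exo meta path holds as far as the calculation tells them apart: in rising order of the barrier in electronic energy above the separated molecules at ωB97M-V/def2-TZVP//B3LYP-D3(BJ)/def2-SVP in the gas phase: the endo ortho path, 18.1 kcal/mol; the exo meta path, 19.7 kcal/mol, and the endo meta path, 20.1 kcal/mol, and the exo ortho path, 20.2 kcal/mol, about the same.

The endo ortho path is favoured over the exo meta path, of the paths computed: the barrier in electronic energy above the separated molecules at ωB97M-V/def2-TZVP//B3LYP-D3(BJ)/def2-SVP in the gas phase of the endo ortho path lies 1.6 kcal/mol below that of the exo meta path. Set beside the endo meta path, the barrier in electronic energy above the separated molecules at ωB97M-V/def2-TZVP//B3LYP-D3(BJ)/def2-SVP in the gas phase of the endo ortho path lies 2.0 kcal/mol below that of the endo meta path. And for the exo ortho path, the barrier in electronic energy above the separated molecules at ωB97M-V/def2-TZVP//B3LYP-D3(BJ)/def2-SVP in the gas phase of the endo ortho path lies 2.1 kcal/mol below that of the exo ortho path.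

Now look inside the transition states themselves. By bond order is meant the Wiberg bond order in the IAO basis, by charge the IAO charge, at B3LYP-D3(BJ)/def2-SVP. The transition state is central in all four paths.

Take the ortho pair. C1-C6 stands at 28% of its change in bond order at the transition state of the exo ortho path, while C8-C7 stands at 56% of its change in bond order. At the transition state of the exo ortho path, C8-C7 is further along than C1-C6. The endo partner can be read the same way: C1-C6 stands at 29% of its change in bond order at the transition state of the endo ortho path, while C8-C7 stands at 58% of its change in bond order. C8-C7 is further along than C1-C6 at the transition state of the endo ortho path.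

Now the meta pair, with its other pairing of atoms. C1-C7 stands at 52% of its change in bond order at the transition state of the exo meta path, and C8-C6 stands at 37% of its change in bond order. C1-C7 stands at 53% of its change in bond order at the transition state of the endo meta path, and C8-C6 stands at 39% of its change in bond order.

What about the products? The calculation has a reaction energy on the endo ortho path of -16.6 kcal/mol in electronic energy between the separate, relaxed molecules of the two sides at ωB97M-V/def2-TZVP//B3LYP-D3(BJ)/def2-SVP in the gas phase. Beside it stands a reaction energy on the exo meta path of -15.9 kcal/mol in electronic energy between the separate, relaxed molecules of the two sides at ωB97M-V/def2-TZVP//B3LYP-D3(BJ)/def2-SVP in the gas phase.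

You can also set the two paths of the gap against a second pair of barriers: there is a 13.8 kcal/mol barrier in electronic energy above the separated molecules at B3LYP-D3(BJ)/def2-SVP in the gas phase on the endo ortho path, and there is a 16.4 kcal/mol barrier in electronic energy above the separated molecules at B3LYP-D3(BJ)/def2-SVP in the gas phase on the exo meta path.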